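The forecaster had the two drawn molecules, the list of bonds that change, the method and the medium to go on. It had no energy, no distance and no bond order from the calculation. Here is the reaction as drawn: `Cl/[CH:2]=[CH:8]/[CH:4]=[CH2:5].O=C1C=C(F)C(=O)[CH:6]=[CH:9]1>>O=C1C=C(F)C(=O)[C@@H:6]2[C@H:2](Cl)[CH:8]=[CH:4][CH2:5][C@H:9]12`. For the names, partner A is `[CH2:5]=[CH:4]/[CH:8]=[CH:2]/Cl`, which bears C2, C4, C5 and C8, and partner B is `O=C1[CH:9]=[CH:6]C(=O)C(F)=C1`, which bears C6 and C9. Partner A is a chain of four carbons with a chlorine on C2 at one end and a plain methylene end at C5. Partner B is a six-membered ring with two carbonyl groups, a fluorine on one ring double bond and only hydrogens on the other one, C9-C6. Two bonds form: C5-C9 closes at the methylene end of the chain and C2-C6 closes at the chlorine end. In the product the new six-membered ring shares C6 and C9 with the old one, and the only double bond left in it lies between C4 and C8.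

The forecaster reasoned that both carbons of the reacting double bond in the ring partner sit next to a carbonyl group, and that the fluorine across the ring would pull electrons away as well. It expected the reaction to be driven by donation from the chain into the ring partner. The chlorine was thought to be a weak lone-pair donor, an inductive acceptor and a demanding neighbour. The forecaster argued that the free methylene end would carry the larger share of the donating orbital, so it expected the contact at C5 to be the shorter of the two and the contact at C2 the longer. It judged C6 and C9 to be almost alike, so the unevenness should come from the chain. With an activated ring partner and a strongly exothermic addition, the forecaster expected an early transition state with both new bonds still long. For the barrier it expected a low value, nudged upward since the chlorine should dampen the chain a little.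

Now to the optimised saddle point, where the reacting atoms form a ring of six atoms in the endo arrangement. At the methylene end it shows C5-C9 measuring 2.07 Å at the transition state. On this distance, the forecast of 2.15 Å for C5-C9 came out 0.08 Å too long, which counts as a hit. At the carbon that carries the chlorine the structure has C2-C6 measuring 2.40 Å. The forecast of 2.45 Å for C2-C6 came out 0.05 Å too long, which counts as a hit. For reference, the finished product has C5-C9 measuring 1.53 Å at the product end of the path and C2-C6 measuring 1.54 Å.

How far along are the bonds at that point? A word on the bookkeeping: the charges are IAO charges and the bond orders are of Wiberg's kind, in the IAO basis, at B3LYP-D3(BJ)/def2-SVP. By this count, C5-C9 stands at 44% of its change in bond order at the transition state, and C2-C6 stands at 27% of its change in bond order. Over the pair, the two forming bonds have made 36% of their change in bond order on average. The carbon skeleton is also in motion, with C4-C8 with a bond order of 1.42 and C9-C6 with a bond order of 1.38. As to where the saddle point lies on the way, the blind forecast that the transition state would be early holds: the saddle point is early.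

The electron flow between the two molecules can be read from the fragment charges: partner A has given up 0.19 e of charge at the transition state. On the orbital side, the gap from the HOMO of partner A to the LUMO of partner B at B3LYP-D3(BJ)/def2-SVP, 2.6 eV, is smaller than the gap from the HOMO of partner B to the LUMO of partner A at B3LYP-D3(BJ)/def2-SVP, 6.6 eV.

That leaves the height of the climb. For every energy below, the level is B3LYP-D3(BJ)/def2-TZVP//B3LYP-D3(BJ)/def2-SVP in the gas phase and the energies are given in electronic energy, unless something else is named; a barrier is counted from the separated molecules. What it costs to bend each molecule into its shape at the saddle point comes out unevenly: the electronic distortion energy of partner B at B3LYP-D3(BJ)/def2-SVP in the gas phase, 10.8 kcal/mol, is smaller than that of partner A, 21.1 kcal/mol. Against that cost the calculation sets an electronic interaction energy of -25.7 kcal/mol between the two distorted partners at the transition state at B3LYP-D3(BJ)/def2-SVP in the gas phase. The overall change is a reaction energy of -34.3 kcal/mol in electronic energy between the separate, relaxed molecules of the two sides at B3LYP-D3(BJ)/def2-TZVP//B3LYP-D3(BJ)/def2-SVP in the gas phase. The climb itself depends on the method used for the energy: keeping the structures of the saddle point and of the minima on both sides as B3LYP-D3(BJ)/def2-SVP gave them, the barrier in electronic energy above the separated molecules in the gas phase is 6.2 kcal/mol at B3LYP-D3(BJ)/def2-SVP, 19.6 kcal/mol at B3LYP/6-31G(d), 12.7 kcal/mol at ωB97X-D/6-311+G(d,p), 10.9 kcal/mol at ωB97X-D/def2-SVP and 10.5 kcal/mol at B3LYP-D3(BJ)/def2-TZVP. Regarding the barrier, the blind forecast of 11.0 kcal/mol for the barrier in electronic energy above the separated molecules at B3LYP-D3(BJ)/def2-TZVP//B3LYP-D3(BJ)/def2-SVP in the gas phase came out 0.5 kcal/mol too high, which counts as a hit. On the same geometries the more reliable ωB97M-V/def2-TZVP gives this step a barrier of 13.5 kcal/mol and a reaction energy of -43.8 kcal/mol.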